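`[Rh+2:4]<-1<-2<-3<-4([O:2]C(=[O:5])C(C)(C)C)(<-[c]5([c]4(C)[c-]1([c]3(C)[c]25C)C)C)<-[n:1]1c2c(c(=O)[nH]c1-c1[cH:3]cc3ccccc3n1)cccc2`

You ask how the quinazolinone held on Rh4 through N1 gives up the hydrogen on C3 of its quinoline ring. That quinoline hangs from the carbon between N1 and the ring amide nitrogen, and its own nitrogen stays off the metal in both forms. Here is the step, on a rhodium complex of that quinazolinone: `[Rh+2:4]<-1<-2<-3<-4([O:2]C(=[O:5])C(C)(C)C)(<-[c]5([c]4(C)[c-]1([c]3(C)[c]25C)C)C)<-[n:1]1c2c(c(=O)[nH]c1-c1[cH:3]cc3ccccc3n1)cccc2>>[Rh+2:4]1<-2<-3<-4<-5(<-[O:2]=C([OH:5])C(C)(C)C)(<-[c]6(C)[c-]2(C)[c]5(C)[c]4([c]63C)C)<-[n:1]2c3ccccc3c(=O)[nH]c2-c2nc3c(cccc3)c[c:3]21`. The step is a carbon-hydrogen cleavage at rhodium in which a bound carboxylate takes the hydrogen. In the drawing Rh4-C3 and H3-O5 form while C3-H3 breaks. The neural network potential OrbMol v2 produced the energies and structures. In the starting complex Rh4 holds pentamethylcyclopentadienyl and pivalate. C3 sits next to the quinoline carbon that carries the quinazolinone, and in the product form a new ring runs through Rh4, N1, both linking carbons and C3, while pivalic acid stays on the metal through O2 with the former H3 on O5.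

What does the drawing leave open? First, how far is C3 from the metal before the step begins? At the start C3 is within reach of Rh4, a contact that is not drawn. How does the metal reach it? Rh4-C3 passes from 2.64 Å through 2.24 Å in the transition structure to 2.05 Å. And how does the hydrogen cross from carbon to oxygen? C3-H3 passes from 1.10 Å in the reactant form to 1.31 Å at the saddle, and H3-O5 goes from 1.35 Å in the transition structure to 0.98 Å in the product form. Does it travel in a straight line between C3 and O5? The angle C3-H3-O5 measures 165° in the transition structure. What happens at O2, the atom that stays on the metal? Rh4-O2 goes from 2.04 Å through 2.09 Å at the transition state to 2.17 Å. How do the atoms around rhodium sit as the new ring forms? The angle O2-Rh4-C3 is 101° at the saddle, and the angle N1-Rh4-C3 goes from 77° in the transition structure to 79° in the product form.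

Now, what does all this cost? OrbMol v2 was fitted to ωB97M-V/def2-TZVPD, and a small network trained at this level on similar steps corrected its electronic energies. The whole is a cation with one charge, computed without a counterion, and the start is the form with one carboxylate arm free, and the cost of getting there from the chelate is left out. Energies are gas-phase electronic energy, counted from the starting form. The step needs a 5.2 kcal/mol barrier. The path began from a single starting conformer. The second minimum sits 12.0 kcal/mol below the first, and that leaves 17.2 kcal/mol for the reverse step. The electronic energies contain no zero-point energy, while a hydrogen moves in this step. The remaining steps of the cycle were not computed.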